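Six atoms make up the ring in which the bonds change in `c1ccc(/[CH:5]=[CH:7]\[CH2:3][O:1][C:4]#[N:6])cc1>>c1ccc([C@H:5]([N:6]=[C:4]=[O:1])[CH:7]=[CH2:3])cc1`: going round from the oxygen, they are O1, C3, C7, C5, N6 and C4. The starting molecule is an allylic cyanate. Its chain runs from the methylene carbon C3, which carries O1, through C7 to C5, with a double bond between C7 and C5. O1 bears the cyano group, in which C4 is triply bonded to N6. C5 carries a hydrogen and a phenyl ring, and the drawing places that ring cis to C3 across the double bond. C7 carries one hydrogen. In the one step drawn, N6-C5 forms, joining the cyano nitrogen to the carbon with the phenyl ring, and O1-C3 breaks. Along the chain, C7-C5 drops to a single bond and C3-C7 rises to a double bond. In the cyano unit, C4-O1 rises to a double bond and N6-C4 goes from triple to double. The product is an isocyanate: C5 now bears the isocyanate group through N6, and C3 is the methylene end of a vinyl group on C5. C5 is a stereocentre in the product, drawn as one hand.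

Of this reaction's class 47 reactions are computed by us and summarised on a card (the numbers of one class's reactions, counted together); each is, as drawn, a [3,3]-sigmatropic rearrangement of an allylic cyanate or thiocyanate to an isocyanate or isothiocyanate; they all start from an allyl cyanate. The card's members are told apart by the (Z) group on the end carbon of the allyl part of the cyanate; no other drawn feature differs among them. The level is ωB97M-V/def2-TZVP//B3LYP-D3(BJ)/def2-SVP in the gas phase, the energies are electronic, and a barrier counts from the minimum at the reactant end of the path. Half of the card's barriers lie under 18.9 kcal/mol, half over it; the middle eight tenths reach from 13.8 kcal/mol to 21.0 kcal/mol. For a member left out, the estimate by the others' median lies 1.7 kcal/mol from its calculated barrier on the mean; it comes within two kcal/mol for 70% of the members. The other members' median gives this reaction 19.0 kcal/mol. The barrier that the calculation finds for this reaction is 18.5 kcal/mol. The range of eight in ten of the card's barriers has this one inside it. The estimate missed by 0.5 kcal/mol, too high; that is smaller than the card's mean error of 1.7 kcal/mol. At the saddle point, for N6-C5 the card's middle eight tenths run from 2.42 Å to 2.66 Å, the card's estimate is 2.52 Å, the calculated length 2.57 Å; for O1-C3 the card's middle eight tenths run from 2.02 Å to 2.08 Å, the card's estimate is 2.04 Å, the calculated length 2.05 Å.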